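On seeing the structures the forecaster reasoned that one open chain should carry both partners of the reaction, with a diene and an alkene in the same molecule. The step as drawn is `FC(F)(F)O/[CH:4]=[CH:5]/[CH:7]=[CH:8]/CCC[CH:9]=[CH2:2]>>FC(F)(F)O[C@H:4]1[CH2:2][C@H:9]2CCC[C@H:8]2[CH:7]=[CH:5]1`. As drawn, from left to right, this step is an intramolecular Diels-Alder reaction. The chain holds a four-carbon unit running through C4, C5, C7 and C8, with a trifluoromethoxy group on C4. A terminal double bond between C9 and C2 hangs from C8 on a tether of three methylene carbons. The new bonds are C8-C9 and C4-C2. C7-C5 rises to a double bond, while C8-C7, C5-C4 and C9-C2 each drop to a single bond. The drawn product holds a six-membered ring fused to a five-membered ring.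

The forecaster judged both partners to be essentially unactivated. It reasoned that the oxygen on C4 should be only a mild lone-pair donor, because the trifluoromethyl group would pull hard on that lone pair. The forecaster argued that the alkene would offer no acceptor at all. The forecaster concluded that the electronics should be close to those of a plain hydrocarbon. The forecaster expected a barrier with no electronic assistance behind it, and it thought that the tether would give only limited help. For the geometry, the forecaster reasoned that the donor on C4 should place the larger frontier coefficient on C8. It expected the tether to pin C8 close to C9. It expected that C8-C9 would be the shorter forming bond at the transition state, and that C4-C2 should be the longer. The forecaster reasoned that neutral partners should give a central transition state.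

Turning to the energies, what follows is electronic energy at B3LYP-D3(BJ)/def2-TZVP on geometries from B3LYP-D3(BJ)/def2-SVP in the gas phase, with each barrier counted from the minimum at the reactant end of the path, wherever nothing else is named. The path followed here has a cis ring fusion at its saddle point. The path runs in one stage. From the open chain the calculation arrives at a barrier of 21.0 kcal/mol in electronic energy above the minimum at the reactant end of the path at B3LYP-D3(BJ)/def2-TZVP//B3LYP-D3(BJ)/def2-SVP in the gas phase. The blind forecast of 26.0 kcal/mol for the barrier in electronic energy above the minimum at the reactant end of the path at B3LYP-D3(BJ)/def2-TZVP//B3LYP-D3(BJ)/def2-SVP in the gas phase came out 5.0 kcal/mol too high. The ring closure as a whole carries a reaction energy that comes to -31.9 kcal/mol in electronic energy between the minima at the two ends of the path at B3LYP-D3(BJ)/def2-TZVP//B3LYP-D3(BJ)/def2-SVP in the gas phase.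

The geometry comes next. The computed structure places a C8-C9 distance of 2.29 Å at the transition state, with a C8-C9 distance of 1.55 Å at the product end of the path as its counterpart in the bicycle. The blind forecast of 2.15 Å for C8-C9 at the transition state came out 0.14 Å too short, which counts as a hit. At the other end of the diene unit the computed structure has a C4-C2 distance of 2.18 Å, with a C4-C2 distance of 1.53 Å at the product end of the path as its counterpart. The blind forecast of 2.35 Å for C4-C2 at the transition state came out 0.17 Å too long. The guess that C8-C9 would be the shorter forming bond does not hold: C4-C2 is the shorter at the transition state.

The bonding can be followed as well, and charges are IAO charges and bond orders are Wiberg bond orders in the IAO basis, at B3LYP-D3(BJ)/def2-SVP. Within the four-carbon unit the calculation shows a bond order of 1.39 for C7-C5 at the transition state, a bond order of 1.49 for C8-C7 and a bond order of 1.43 for C5-C4. The alkene unit stands at a bond order of 1.51 for C9-C2. The two new bonds show a bond order of 0.33 for C8-C9 and a bond order of 0.39 for C4-C2. Expressed as progress, C8-C9 stands at 33% of its change in bond order, and C4-C2 stands at 39% of its change in bond order. On average the two forming bonds stand at 36% of their change in bond order. The blind forecast that the transition state would be central does not hold: the transition state is early. B3LYP-D3(BJ)/def2-TZVP puts this step's reaction energy too high: on the same geometries ωB97M-V/def2-TZVP gives -40.8 kcal/mol.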